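What bonds have to be made and broken when this pyrone meets this alkene?

Take them from the step as drawn: `COC(=O)[c:8]1c(=O)o[cH:9][cH:6][cH:3]1.C=CC[CH:7]=[CH2:5]>>C=CC[C@@H:7]1[C@@H:9]2OC(=O)[C@@:8](C(=O)OC)([CH:3]=[CH:6]2)[CH2:5]1`.

The step drawn here, read from left to right, is a Diels-Alder reaction of a 2-pyrone with an alkene.

Two bonds have to be made, C8-C5 and C9-C7, and no bond is broken outright. Three bonds change from double to single as drawn: C8-C3 drops to a single bond, C6-C9 drops to a single bond, and C5-C7 drops to a single bond. C3-C6 rises to a double bond.

Now the molecules. The pyrone is a ring of six atoms: C8, the lactone carbonyl carbon, the ring oxygen, C9, C6 and C3. Its two ring double bonds, C8-C3 and C6-C9, are joined through the single bond C3-C6, so C8 and C9 are the two ends of a stretch of four carbons. C8 carries the methyl ester group and is bonded to the lactone carbonyl carbon. C9 carries one hydrogen and is bonded to the ring oxygen. C3 and C6 carry one hydrogen each.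

The partner is a chain of five carbons with a double bond at each end and one methylene group between them. One of these double bonds reacts, C5-C7. C5 is a methylene end. C7 carries one hydrogen and an allyl group, whose own double bond stays as drawn.

What is new in the product is a carbocycle of six atoms through C8, C5, C7, C9, C6 and C3, spanned between C8 and C9 by the lactone bridge of the pyrone. C8 now bears four carbons, one of them the ester carbon, and C9 bears the ring oxygen and one hydrogen.

Counted from the separated molecules; in this class two molecules meet at the saddle point; all at B3LYP-D3(BJ)/def2-SVP in the gas phase, the geometries and harmonic frequencies too.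

Zero-point energy is what a molecule's vibrations keep at absolute zero; a barrier takes in its change from starting point to saddle point.

The barrier goes from 15.4 kcal/mol in electronic energy to 16.9 kcal/mol with zero-point energy: by +1.5 kcal/mol.

In the 34 reactions counted for this class the median correction is +1.5 kcal/mol, four in five from +1.3 kcal/mol to +1.7 kcal/mol.

Adding 1.5 kcal/mol to the electronic barrier of each of these reactions gave the one with zero-point energy to within 0.2 kcal/mol in at least four cases in five: the margin to keep.

Here: 16.9 kcal/mol by the sum, 16.9 kcal/mol by the calculation: 0.0 kcal/mol apart, inside the margin.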